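Student: What does this step do to its atoms, and what margin should I keep on a further step like it?

Tutor: Here is the step, `[N-:6]=[N+:8]=[O:2].N#CCOC(=O)[CH:9]=[CH2:3]>>N#CCOC(=O)[C@@H:9]1[O:2][N:8]=[N:6][CH2:3]1`: the ester group sits on C9 of the carbon-carbon double bond, and C3, the other alkene carbon, is a methylene end.

As drawn, from left to right, this step is a 1,3-dipolar cycloaddition of nitrous oxide to an alkene.

The molecule on the left is nitrous oxide, a chain of three atoms, N6, N8 and O2, joined by double bonds, with a formal negative charge on N6 and a formal positive charge on N8. In the alkene, the carbonyl carbon of the ester is bonded to C9, and the single-bonded ester oxygen carries a methylene group that bears a cyano group. C9 also has one hydrogen, and C3 has two.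

On the right stands one neutral molecule, a five-membered ring of C9, O2, N8, N6 and C3, with a double bond between its two nitrogens. Two bonds are new: O2-C9 forms at the oxygen end of nitrous oxide, and N6-C3 forms at its nitrogen end. O2-N8 drops to a single bond, and C9-C3 drops to a single bond. The formal charges are gone. C9 now carries four different substituents, O2, C3, the ester group and hydrogen, and the product is drawn with one definite configuration there.

Both levels are run on one set of geometries, from B3LYP-D3(BJ)/def2-SVP; each reaction energy is taken between the separate, relaxed molecules of the two sides; electronic energies in the gas phase are used throughout.

From M06-2X/def2-TZVP to ωB97M-V/def2-TZVP this step's reaction energy goes from -5.6 kcal/mol to -7.5 kcal/mol: the reaction energy shifts by -1.9 kcal/mol.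

Among the 152 steps counted for this class, the median shift is -2.5 kcal/mol and eight of ten fall between -3.0 kcal/mol and -1.8 kcal/mol; this step, one of those counted, lies inside that span.

With a further step of this class in hand, take 2.5 kcal/mol off the value at M06-2X/def2-TZVP, and the result estimates its reaction energy at ωB97M-V/def2-TZVP; the margin is 0.7 kcal/mol, as far as that span reaches from the median; it is the shift's spread that the margin measures: how near either level comes to the true value is another matter.

On this step: -5.6 kcal/mol less 2.5 kcal/mol gives -8.1 kcal/mol; at ωB97M-V/def2-TZVP the calculation gives -7.5 kcal/mol; the difference, 0.6 kcal/mol, is inside the margin.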